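`O=[S:7]1(=O)[CH2:6][C:4](C(F)F)=[CH:9][C@H:8]1c1ccccc1>>O=[S:7]=O.FC(F)[C:4](=[CH2:6])/[CH:9]=[CH:8]\c1ccccc1`

`O=[S:7]1(=O)[CH2:6][C:4](C(F)(F)F)=[CH:9][C@H:8]1c1ccccc1>>O=[S:7]=O.FC(F)(F)[C:4](=[CH2:6])/[CH:9]=[CH:8]\c1ccccc1`

As drawn, from left to right, either reaction is a cheletropic loss of sulfur dioxide from a 3-sulfolene to a diene.

The single change between the two structures is the group on C4: the difluoromethyl member carries a difluoromethyl group at that carbon, and the trifluoromethyl member carries a trifluoromethyl group, with a fluorine in place of the hydrogen of the difluoromethyl group. Each reactant is built on a five-membered ring of one sulfur and four carbons. Around this ring, S7 bears two oxygens and is bonded to the methylene carbon C6 and to C8. C6 is bonded to C4, C4 is joined to C9 by the ring double bond, and C9 is bonded to C8. C8 is a stereocentre that bears a phenyl group and one hydrogen. In both reactions, the bonds C6-S7 and C8-S7 break, and no bond forms between atoms that were unbonded. C4-C9 drops to a single bond, while C6-C4 and C9-C8 each rise to a double bond. The changed group stands on C4, an atom with neither breaking bond: C4 lies next to C6, which loses its bond to S7, and C9 separates it from C8. The products of each reaction are sulfur dioxide, which holds S7 and its two oxygens, and a diene. In this diene, C6 is a terminal methylene carbon, C4 bears the changed group, and C8 bears the phenyl group, drawn cis to C4 across C9-C8.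

The zero of both barriers is the reactant at its lowest located minimum; all barriers here are electronic energies from one level, B3LYP-D3(BJ)/def2-SVP; gaps of 1.0 kcal/mol or less are left uncalled; the energies in both media rest on the geometries optimised in the gas phase. For the difluoromethyl member the barrier in the gas phase is 19.0 kcal/mol, for the trifluoromethyl member it is 20.1 kcal/mol: the two lie 1.1 kcal/mol apart, and the difluoromethyl member has the lower barrier. In a conductor-like polarizable continuum model of acetonitrile one finds a barrier of 21.0 kcal/mol for the difluoromethyl member and of 21.5 kcal/mol for the trifluoromethyl member; the gap, 0.5 kcal/mol, is too close to call. The change from the gas phase to the conductor-like model of acetonitrile moves the difluoromethyl member's barrier by +2.0 kcal/mol and the trifluoromethyl member's by +1.4 kcal/mol; the trifluoromethyl member's barrier less the difluoromethyl member's makes a gap of +1.1 kcal/mol before the change and of +0.5 kcal/mol after, a move of 0.6 kcal/mol. Across 397 counted pairs of 293 reactions in this class, 0.9 kcal/mol is the median size of a barrier's move and 0.7 kcal/mol that of a gap's; eight of ten gaps move by 1.5 kcal/mol or less; where the gap is called in the gas phase, in 225 pairs, the order holds in the conductor-like model of acetonitrile in 173, turns in 1 and is too close to call in 51; this pair is one of those counted. When a further pair of the class is taken up, the gap in the conductor-like model of acetonitrile is usually found within 1.5 kcal/mol of the gap in the gas phase; a barrier by itself moves by 0.9 kcal/mol in the median, more than a gap (0.7 kcal/mol) but less than twice as far; these numbers leave aside how near the continuum model comes to the truth. Here the gap moves by 0.6 kcal/mol and so lies within the 1.5 kcal/mol that eight of ten keep; the difluoromethyl member has the lower barrier in the gas phase; in the conductor-like model of acetonitrile the two are too close to call.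

How often such an estimate holds was counted on some computed cases of the class; for further cases it may hold less often.

On the same geometries the more reliable ωB97M-V/def2-TZVP gives gas-phase barriers of 34.4 kcal/mol for the difluoromethyl member and 35.4 kcal/mol for the trifluoromethyl member.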